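Look at the reactant, `N/[C:7](=[CH:2]\N[CH:8]=[CH2:9])[CH3:4]`, before you think about any energy. C7 carries an amino group and the methyl carbon C4, and it is double-bonded to C2. C2 is joined through a nitrogen atom to C8, and C8 is double-bonded to the terminal methylene C9. H4 is one of the hydrogens on C4.

Now look at the product, `N[C:7]([CH:2]1N[CH:8]1[CH3:9])=[CH2:4]`. What has to happen? C2-C8 forms, and with the nitrogen between these two carbons a three-membered ring closes. C4-H4 breaks and C9-H4 forms, so C9 ends as a methyl group. C4-C7 rises to a double bond, while C7-C2 drops to a single bond and C8-C9 drops to a single bond. At the saddle point the reacting atoms form a ring of six atoms.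

How high is the barrier of such a step, and what does the product cost against the reactant? You need a convention for that: barriers are counted from the minimum at the reactant end of the path; unless something else is named they are given in electronic energy, in the gas phase, at B3LYP-D3(BJ)/def2-SVP. For the climb the optimised structures yield a barrier of 63.3 kcal/mol in electronic energy above the minimum at the reactant end of the path at B3LYP-D3(BJ)/def2-SVP in the gas phase. Between the two ends lies a 13.0 kcal/mol reaction energy in electronic energy between the minima at the two ends of the path at B3LYP-D3(BJ)/def2-SVP in the gas phase.

What do other levels say on the same set of structures? Take away the dispersion term and keep the basis set. The single points then return a barrier of 66.0 kcal/mol in electronic energy above the minimum at the reactant end of the path at B3LYP/def2-SVP//B3LYP-D3(BJ)/def2-SVP in the gas phase. Set against the geometry's own level, in electronic energy in the gas phase, the change from B3LYP-D3(BJ)/def2-SVP to B3LYP/def2-SVP//B3LYP-D3(BJ)/def2-SVP raises the barrier, counted from the minimum at the reactant end of the path, by 2.7 kcal/mol. The reaction energy here is a 14.6 kcal/mol reaction energy in electronic energy between the minima at the two ends of the path at B3LYP/def2-SVP//B3LYP-D3(BJ)/def2-SVP in the gas phase.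

Next comes a level with another functional and another basis set. It puts the saddle point at a barrier of 62.5 kcal/mol in electronic energy above the minimum at the reactant end of the path at M06-2X/def2-TZVP//B3LYP-D3(BJ)/def2-SVP in the gas phase. In electronic energy in the gas phase, the change from B3LYP-D3(BJ)/def2-SVP to M06-2X/def2-TZVP//B3LYP-D3(BJ)/def2-SVP moves the barrier, counted from the minimum at the reactant end of the path, by 0.8 kcal/mol, which counts as about the same. For the two ends you get a 7.5 kcal/mol reaction energy in electronic energy between the minima at the two ends of the path at M06-2X/def2-TZVP//B3LYP-D3(BJ)/def2-SVP in the gas phase.

One level remains. The calculation finds a barrier of 63.2 kcal/mol in electronic energy above the minimum at the reactant end of the path at ωB97M-V/def2-TZVP//B3LYP-D3(BJ)/def2-SVP in the gas phase, and for the ends a 7.8 kcal/mol reaction energy in electronic energy between the minima at the two ends of the path at ωB97M-V/def2-TZVP//B3LYP-D3(BJ)/def2-SVP in the gas phase. In electronic energy in the gas phase, the change from B3LYP-D3(BJ)/def2-SVP to ωB97M-V/def2-TZVP//B3LYP-D3(BJ)/def2-SVP moves the barrier, counted from the minimum at the reactant end of the path, by 0.2 kcal/mol, which counts as about the same.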